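What did the forecaster have in front of it, and what was withheld? It had the ring `C[N:5]1[O:6][CH:8]=[CH:2][NH:3]1`, the open chain `C/[N:5]=[NH+:3]/[CH:2]=[CH:8]\[O-:6]`, and the roster of bonds that change. It had no energy, no distance and no bond order from any calculation.

What can anyone read off these drawings? The reactant is a five-membered ring holding two nitrogen atoms, one oxygen atom and two carbon atoms. N5 carries a methyl group and is joined to both O6 and N3. One bond breaks, N5-O6, and no bond forms. In the product O6 bears a formal negative charge and N3 a formal positive one, and N5-N3 rises to a double bond.

How would a barrier be estimated from this alone? The forecaster reasoned that a single bond between two atoms with lone pairs is weak. A cleavage of this kind should therefore not cost very much, it thought. Against this, the forecaster argued that charge separation would develop along the path, and that in vacuum nothing would offset its cost. Weighing the two, it guessed a barrier typical of a thermally demanding step.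

Where would the saddle point lie? The forecaster assumed that the step would run toward an open chain of greater energy. It concluded that the transition state should lie toward the product side, that is, late. The breaking bond was expected to be stretched well beyond a normal single bond at that point.

Now the calculation, beginning with geometry. What has to be known about N5-O6 is its length at the start and at the saddle point. The optimised path shows an N5-O6 distance of 1.53 Å at the reactant end of the path and an N5-O6 distance of 1.73 Å at the transition state. On that second length, the forecast of 1.98 Å for N5-O6 came out 0.25 Å too long. The saddle point itself is identified by a single imaginary frequency of 359i cm-1, and the path has a single stage.

A distance alone does not tell how much bonding is left. Here a convention is needed: bond orders are Wiberg bond orders in the IAO basis and charges are IAO charges, at B3LYP-D3(BJ)/def2-SVP. The saddle point carries an N5-O6 bond order of 0.64 at the transition state, and N5-O6 has covered 27% of the way to its product bond order. What of the neighbouring bonds? The same structure has an N5-N3 bond order of 1.25, a C8-O6 bond order of 1.22 and a C8-C2 bond order of 1.71. As to the position along the path, the blind forecast that the transition state would be late does not hold: this is an early transition state.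

How is charge distributed over the two atoms of the breaking bond? For O6 the analysis finds a charge of -0.31 e on O6 at the reactant end of the path and a charge of -0.36 e on O6 at the transition state. For N5 it finds a charge of 0.01 e on N5 at the reactant end of the path and a charge of 0.00 e on N5 at the transition state.

What remains is energy, and that needs its own convention: energies are given in electronic energy at ωB97M-V/def2-TZVP//B3LYP-D3(BJ)/def2-SVP in the gas phase, unless something else is named, and a barrier is counted from the minimum at the reactant end of the path. Which way does the step run between its two minima? The computed answer is a reaction energy of -19.6 kcal/mol in electronic energy between the minima at the two ends of the path at ωB97M-V/def2-TZVP//B3LYP-D3(BJ)/def2-SVP in the gas phase. At this level, the forecaster's guess that the open chain would lie higher in energy than the ring does not hold. How high is the climb, and does the answer depend on the functional? On the optimisation level itself the ring opening has a barrier of 0.9 kcal/mol in electronic energy above the minimum at the reactant end of the path at B3LYP-D3(BJ)/def2-SVP in the gas phase. A second functional on the same geometries yields a barrier of 5.5 kcal/mol in electronic energy above the minimum at the reactant end of the path at M06-2X/def2-TZVP//B3LYP-D3(BJ)/def2-SVP in the gas phase. The reference treatment arrives at a barrier of 4.6 kcal/mol in electronic energy above the minimum at the reactant end of the path at ωB97M-V/def2-TZVP//B3LYP-D3(BJ)/def2-SVP in the gas phase. The blind forecast of 27.0 kcal/mol for the barrier in electronic energy above the minimum at the reactant end of the path at ωB97M-V/def2-TZVP//B3LYP-D3(BJ)/def2-SVP in the gas phase came out 22.4 kcal/mol too high.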